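In `CC(=O)[N-:7][N+:2](C)=[CH2:6].C/[CH:9]=[CH:1]\CC#N>>CC(=O)[N:7]1[N:2](C)[CH2:6][C@@H:9](C)[C@H:1]1CC#N`, the bonds to be made are C6-C9 and N7-C1, while C6-N2 drops to a single bond and C9-C1 drops to a single bond. As drawn, from left to right, this step is a 1,3-dipolar cycloaddition of an azomethine imine to an alkene. The dipole `[CH2:6]=[N+:2](C)[N-:7]C(C)=O` is a chain of three atoms, C6, N2 and N7. N2 carries a methyl group and the formal positive charge, and its double bond runs to the methylene carbon C6. N7 carries the formal negative charge and an acetyl group. The alkene `C/[CH:9]=[CH:1]\CC#N` has its double bond between C9 and C1, each with one hydrogen. C9 bears a methyl group and C1 a cyanomethyl group, and these two groups stand cis across the double bond as drawn. The product `CC(=O)[N:7]1[C@H:1](CC#N)[C@H:9](C)[CH2:6][N:2]1C` contains a new five-membered ring of N7, N2, C6, C9 and C1, with the two nitrogen atoms adjacent and both formal charges gone. In this ring, C1 and C9 are stereocentres, C1 bonded to N7 and holding the cyanomethyl group, C9 bonded to the ring methylene C6 and holding the methyl group. Geometries from B3LYP-D3(BJ)/def2-SVP; on them electronic energies in the gas phase, barriers from the separated molecules. +5.0 kcal/mol: by so much this step's barrier moves from B3LYP-D3(BJ)/def2-SVP, 4.8 kcal/mol, to B3LYP-D3(BJ)/def2-TZVP, 9.8 kcal/mol. Computed alike, 339 steps of its class show a median move of +4.9 kcal/mol; eight of ten moves range from +3.8 kcal/mol to +6.1 kcal/mol: this step lies inside that span. What carries over to a next step computed alike is the barrier at B3LYP-D3(BJ)/def2-SVP plus the class's median, with an allowance of 1.2 kcal/mol, as an estimate of the barrier at B3LYP-D3(BJ)/def2-TZVP: of the steps counted, eight of ten or more bear that out. With no median added, this step's two barriers, 4.8 kcal/mol and 9.8 kcal/mol, are 5.0 kcal/mol apart; adding the median gives 9.7 kcal/mol and leaves 0.1 kcal/mol: within the allowance. This step does not belong to the 339 steps counted.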